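The forecaster thought of separating charge on first seeing this step: `C(F)(F)(c1c([C@H]2N(C(C[N:2]([C@@H](/C=C\C)/C=C/C)CCC[CH2:6][Br:5])=O)N=C(c3c(=O)oc4c(c3)cccc4)C2)cccc1)F>>O=C(C[N+:2]1([C@H](/C=C/C)/C=C\C)CCC[CH2:6]1)N1N=C(C[C@H]1c1c(cccc1)C(F)(F)F)c1cc2ccccc2oc1=O.[Br-:5]`. In kind, the step is a cyclisation in which an amine expels bromide from its own chain. N2-C6 forms, and C6-Br5 breaks. The product holds a five-membered ring.

What has to be known before any number can be trusted? The forecaster reasoned that two neutral groups would become an ammonium ion and a bromide ion, and that the gas phase would offer no outside stabilization. How willing is the attacking nitrogen? The forecaster judged it a somewhat poor nucleophile, given the branched carbon with two propenyl arms and the acyl-substituted methylene drawing electron density away.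

What, then, could pay for the charge? The forecaster expected help from inside the molecule. The large polarizable framework should stabilize the developing ion pair. The departing bromide might lean toward the hydrogens on the methylene next to the carbonyl, and the amide carbonyl dipole could help. The tether should give a favorable ring size at a low entropy cost. The forecaster concluded that these contacts would bring the barrier within reach.

How far should the two bonds stretch? The forecaster pictured a late transition state with strong polarization. That picture would call for a well stretched carbon-bromine bond. It expected the forming bond to be fairly short for a transition state, given the constraint of the ring closure.

Each of these claims needs a number. The source of energies and geometries is a neural network potential, OrbMol v2. For everything that comes next, values are gas-phase free energy (1 atm, 298 K, Grimme's treatment of low modes), counted from the minimum on the reactant side.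

How high is the climb? The computed step carries a barrier of 23.9 kcal/mol. The blind guess of 24.0 kcal/mol for the barrier lay 0.1 kcal/mol too high. The barrier rests on one starting conformer.

What stands on the product side? The step comes with a 5.6 kcal/mol reaction energy, from start to end of the path, the products lying together as an ion pair.

How far have the two bonds changed at the transition state? Wiberg bond orders were computed with GFN2-xTB. The computation shows N2-C6 with a bond order of 0.29 at the saddle and C6-Br5 with a bond order of 0.57. These bond orders put the transition state earlier than the forecaster pictured.

What do the lengths say of the breaking bond? The optimised structures have C6-Br5 measuring 1.96 Å at the reactant end of the path and a C6-Br5 distance of 2.49 Å at the transition state. The guess of 2.55 Å for C6-Br5 lay 0.06 Å too long.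

And the forming bond? Here the computed geometries give an N2-C6 distance of 1.53 Å at the product end and an N2-C6 distance of 2.12 Å at the saddle. The guess of 2.05 Å for N2-C6 proved 0.07 Å too short. The potential mimics ωB97M-V in def2-TZVPD. The reaction energy is uphill only because nothing solvates the ions in the gas phase: in a polar solvent such a ring closure runs downhill, to the ammonium salt.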